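On seeing `c1cncc([CH2:2][C:9](=[O:8])[N-:3][Cl:6])c1>>c1cncc([CH2:2][N:3]=[C:9]=[O:8])c1.[Cl-:6]`, the forecaster thought of the anionic nitrogen as the driving force.

The step drawn here, read from left to right, is a Hofmann rearrangement of an N-haloamide anion to an isocyanate and a halide ion.

I read the drawing myself before going on. C2 is the methylene carbon between the pyridine ring and C9. On the left, C9 carries O8 and N3, and N3 carries Cl6 and the negative charge. On the right, C2 sits on N3, N3 is double bonded to C9, and C9 is double bonded to O8. The chlorine has left as an anion. I commit to these changes: C2-N3 forms, C2-C9 breaks, N3-Cl6 breaks.

Now I follow the forecaster's line. It reasoned that the nitrogen should be electron rich enough to eject chloride. The forecaster assumed that the medium would stabilize the departing chloride. The forecaster judged the pyridylmethyl group to be a primary alkyl migrant with no strong help, in the mistaken belief that one saturated carbon insulates the ring from C2, which is in fact bonded directly to the ring. It expected a barrier above that of an aryl migrant. The forecaster expected C2-C9 at the saddle point to be clearly stretched but still bonding, since the new C2-N3 bond should be only partly formed there. It expected N3-Cl6 to be stretched further. It judged that the geometry would be neither reactant-like nor product-like, so the transition state should be central.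

Now the calculation. Before any energy I fix the convention: energies are given in electronic energy at ωB97M-V/def2-TZVP//B3LYP-D3(BJ)/ma-def2-SVP (with p functions on hydrogen) in a conductor-like polarizable continuum model of water, unless something else is named, and a barrier is counted from the reactant at its lowest located minimum; the geometries were optimised in that medium too.

How high is the climb? In the calculation, on the geometries optimised at B3LYP-D3(BJ)/ma-def2-SVP (with p functions on hydrogen), the saddle point's and those of the minima on both sides, the barrier in electronic energy above the reactant at its lowest located minimum in a conductor-like polarizable continuum model of water comes to 14.6 kcal/mol at B3LYP-D3(BJ)/ma-def2-SVP (with p functions on hydrogen), 15.9 kcal/mol at B3LYP-D3(BJ)/def2-TZVP, 20.1 kcal/mol at PBE0-D3(BJ)/def2-TZVP, 21.2 kcal/mol at ωB97X-D/def2-TZVP and 22.1 kcal/mol at ωB97M-V/def2-TZVP. The blind forecast of 23.0 kcal/mol for the barrier in electronic energy above the reactant at its lowest located minimum at ωB97M-V/def2-TZVP//B3LYP-D3(BJ)/ma-def2-SVP (with p functions on hydrogen) in a conductor-like polarizable continuum model of water was 0.9 kcal/mol too high, which counts as a hit.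

What is the shape of the path? The path has a single stage. Across the whole step I note a reaction energy of -32.1 kcal/mol in electronic energy between the separate, relaxed molecules of the two sides at ωB97M-V/def2-TZVP//B3LYP-D3(BJ)/ma-def2-SVP (with p functions on hydrogen) in a conductor-like polarizable continuum model of water.

I go to the geometry next, and I begin with the carbon bond that breaks. The optimised structures have a C2-C9 distance of 1.55 Å at the reactant end of the path and a C2-C9 distance of 1.76 Å at the transition state. The forecast of 1.95 Å for C2-C9 was 0.19 Å too long.

The bond to chlorine comes next. Here I read an N3-Cl6 distance of 1.82 Å at the reactant end of the path and an N3-Cl6 distance of 2.44 Å at the transition state. The forecast of 2.35 Å for N3-Cl6 was 0.09 Å too short, which counts as a hit.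

That leaves the new bond. I find a C2-N3 distance of 2.12 Å, and the path ends with a C2-N3 distance of 1.45 Å at the product end of the path.

Lengths alone are one view, so I want electrons too. I fix the terms: by bond order is meant the Wiberg bond order in the IAO basis, by charge the IAO charge, at B3LYP-D3(BJ)/ma-def2-SVP (with p functions on hydrogen). The chlorine comes with a charge of -0.14 e on Cl6 at the reactant end of the path and a charge of -0.72 e on Cl6 at the transition state.

At the saddle point I read a C2-N3 bond order of 0.25, a C2-C9 bond order of 0.54 and an N3-Cl6 bond order of 0.31.

How far has each bond come? For the new bond, C2-N3 has covered 25% of the way to its product bond order. For the carbon bond that breaks, C2-C9 has covered 41% of the way to its product bond order. For the bond to chlorine, N3-Cl6 has covered 66% of the way to its product bond order. Across the set, on average the three forming and breaking bonds stand at 44% of their change in bond order. The same structure carries a synchronicity of 0.75 at the transition state.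

The blind forecast that the transition state would be central holds: the transition state is central.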